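`FC(F)[c:7]1nc[cH:3][n:9][n:2]1.O=[N+]([O-])c1cccc([C:8]#[CH:1])c1`

C7-C8 forms and C3-C1 forms, while C7-N2 breaks and N9-C3 breaks, in the reaction we have on the board: `FC(F)[c:7]1nc[cH:3][n:9][n:2]1.O=[N+]([O-])c1cccc([C:8]#[CH:1])c1>>O=[N+]([O-])c1cccc(-[c:8]2[c:7](C(F)F)nc[cH:3][cH:1]2)c1.[N:9]#[N:2]`. Let us read the two partners slowly. The ring of `FC(F)[c:7]1nc[cH:3][n:9][n:2]1` has six atoms, three of them nitrogen. N2 and N9 are bonded to each other, and the difluoromethyl group stands on C7. In `[CH:1]#[C:8]c1cccc([N+](=O)[O-])c1` the triple bond joins C8 and C1, C1 carries a hydrogen, and C8 carries the nitrophenyl ring. Two atoms, N2 and N9, leave as `N#N`. The ring of `O=[N+]([O-])c1cccc(-c2cccnc2C(F)F)c1` has six atoms, one of them nitrogen.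

As drawn, from left to right, this step is a Diels-Alder reaction of a triazine or pyridazine with an alkyne in which dinitrogen leaves in the same kinetic step. From the saddle point the path followed at this level leads down to the aromatic ring and dinitrogen and passes the bicyclic adduct's geometry without stopping at a minimum.

We have one saddle point, then, and we want to talk about its height. What do we mean when we say the barrier? Which number stands on the board once zero-point energy, enthalpy and free energy join the bare electronic energy? From where do we start the count? And where does the step end?

We begin with a convention: the level is ωB97M-V/def2-TZVP//B3LYP-D3(BJ)/def2-SVP in the gas phase, the energies are given in electronic energy and a barrier is counted from the separated molecules, unless something else is named. For this saddle point the calculation gives a 24.7 kcal/mol barrier at ωB97M-V/def2-TZVP//B3LYP-D3(BJ)/def2-SVP in the gas phase, in electronic energy, above the separated molecules.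

Now we go through the kinds of energy, one term at a time. Zero-point energy is the vibrational energy that a molecule keeps even at the absolute zero of temperature. With that term in place, we write a 25.0 kcal/mol barrier at ωB97M-V/def2-TZVP//B3LYP-D3(BJ)/def2-SVP in the gas phase, in electronic energy with zero-point energy, above the separated molecules. Next on the board goes a 24.6 kcal/mol barrier at ωB97M-V/def2-TZVP//B3LYP-D3(BJ)/def2-SVP in the gas phase, in enthalpy, above the separated molecules. Then we pass to free energy, and our column holds a 38.6 kcal/mol barrier at ωB97M-V/def2-TZVP//B3LYP-D3(BJ)/def2-SVP in the gas phase, in free energy (harmonic, 1 atm), above the separated molecules. Now the low modes get their own treatment, and we note a 39.7 kcal/mol barrier at ωB97M-V/def2-TZVP//B3LYP-D3(BJ)/def2-SVP in the gas phase, in free energy (low modes after Grimme, 1 atm), above the separated molecules. A change of standard state is the last item in this column, and here we have a 37.8 kcal/mol barrier at ωB97M-V/def2-TZVP//B3LYP-D3(BJ)/def2-SVP in the gas phase, in free energy (low modes after Grimme, 1 M), above the separated molecules. The harmonic treatment at that standard state stands beside it as a 36.7 kcal/mol barrier at ωB97M-V/def2-TZVP//B3LYP-D3(BJ)/def2-SVP in the gas phase, in free energy (harmonic, 1 M), above the separated molecules.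

Now we move the zero. The two partners can come together as a complex, and this complex is a starting point of its own. From there we write a 30.6 kcal/mol barrier at ωB97M-V/def2-TZVP//B3LYP-D3(BJ)/def2-SVP in the gas phase, in electronic energy, above the complex of the two partners. The same zero carries a 31.5 kcal/mol barrier at ωB97M-V/def2-TZVP//B3LYP-D3(BJ)/def2-SVP in the gas phase, in free energy (low modes after Grimme, 1 M), above the complex of the two partners. How far apart do the two zeros lie? Counted from the complex of the two partners the barrier in electronic energy at B3LYP-D3(BJ)/def2-SVP in the gas phase is 9.5 kcal/mol higher than counted from the separated molecules. One caution: in a basis of this size each partner borrows the other's basis functions once the two are close, which lowers the complex and the transition state by a few kcal/mol against the separated molecules (basis-set superposition).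

That leaves the end of the path. The board shows a -94.8 kcal/mol reaction energy at B3LYP-D3(BJ)/def2-SVP in the gas phase, in electronic energy, between the minima at the two ends of the path. The board also shows a -98.4 kcal/mol reaction energy at ωB97M-V/def2-TZVP//B3LYP-D3(BJ)/def2-SVP in the gas phase, in electronic energy, between the minima at the two ends of the path.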